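`CC(=O)O/[CH:1]=[CH:2]/[CH:4]=[CH:9]/COC[CH:7]=[CH2:3]`

Good, let's walk through this step together. Two bonds have to be made here, C9-C7 and C1-C3, and you can see both in the reaction as drawn: `CC(=O)O/[CH:1]=[CH:2]/[CH:4]=[CH:9]/COC[CH:7]=[CH2:3]>>CC(=O)O[C@H:1]1[CH2:3][C@@H:7]2COC[C@H:9]2[CH:4]=[CH:2]1`. What has to be broken? No pair of bonded atoms comes apart. C4-C2 rises to a double bond, and C9-C4, C2-C1 and C7-C3 each drop to a single bond. Now read the chain. The ester oxygen stands on C1, C3 is a methylene end, and a tether runs from C9 through a methylene, the ether oxygen and a second methylene to C7. The product as drawn has a six-membered carbon ring fused to a five-membered ring that holds the ether oxygen.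

As drawn, from left to right, this step is an intramolecular Diels-Alder reaction.

So what is open? How high is the saddle point? From where do you start counting? And what happens to the number when you keep the structures and change the level? You need a convention before you can answer any of that. Energies are given in electronic energy at ωB97M-V/def2-TZVP//B3LYP-D3(BJ)/def2-SVP in the gas phase and a barrier is counted from the reactant at its lowest located minimum, unless something else is named.

Now the height. The calculation arrives at a 25.8 kcal/mol barrier above the reactant at its lowest located minimum, in electronic energy at ωB97M-V/def2-TZVP//B3LYP-D3(BJ)/def2-SVP in the gas phase.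

Where else can you start the count? The path has a minimum at its reactant end, and that minimum is a starting point of its own. The same saddle point then carries a 21.2 kcal/mol barrier above the minimum at the reactant end of the path, in electronic energy at ωB97M-V/def2-TZVP//B3LYP-D3(BJ)/def2-SVP in the gas phase.

What about the level? Hold the structures fixed and go through the four levels side by side: one set of structures, the saddle point and the minima on both sides as optimised at B3LYP-D3(BJ)/def2-SVP, gives a barrier in electronic energy above the reactant at its lowest located minimum in the gas phase of 21.3 kcal/mol at B3LYP-D3(BJ)/def2-SVP, 21.4 kcal/mol at B3LYP-D3(BJ)/6-31G(d), 18.8 kcal/mol at PBE0-D3(BJ)/def2-SVP and 25.8 kcal/mol at ωB97M-V/def2-TZVP. How does each neighbour compare with the level that made the geometries? Take the two in turn. For the one, from B3LYP-D3(BJ)/def2-SVP to B3LYP-D3(BJ)/6-31G(d)//B3LYP-D3(BJ)/def2-SVP the barrier, counted from the reactant at its lowest located minimum, moves by 0.1 kcal/mol: the two values count as about the same; both barriers are in electronic energy in the gas phase. For the other, from B3LYP-D3(BJ)/def2-SVP to PBE0-D3(BJ)/def2-SVP//B3LYP-D3(BJ)/def2-SVP the barrier, counted from the reactant at its lowest located minimum, falls by 2.5 kcal/mol; both barriers are in electronic energy in the gas phase.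

And where does the step lead? The path has a reaction energy of -36.2 kcal/mol between the minima at the two ends of the path, in electronic energy at B3LYP-D3(BJ)/def2-SVP in the gas phase. The calculation finds a reaction energy of -41.3 kcal/mol between the minima at the two ends of the path, in electronic energy at ωB97M-V/def2-TZVP//B3LYP-D3(BJ)/def2-SVP in the gas phase.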